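At the saddle point of `Fc1cccc([C:1]([CH2:7][O:6][CH:3]=[CH2:2])=[CH2:5])c1>>Fc1cccc([C:1](=[CH2:7])[CH2:5][CH2:2][CH:3]=[O:6])c1`, the ring in which the bonds change runs through C1, C5, C2, C3, O6 and C7 and closes back on C1. These reacting atoms form a ring of six atoms, and its shape is a chair. In the reactant, `[CH2:2]=[CH:3][O:6][CH2:7][C:1](=[CH2:5])c1cccc(F)c1`, the same atoms lie in an open chain: C5 is double-bonded to C1, C1 is joined to C7, C7 to O6, O6 to C3, and C3 is double-bonded to C2. The two ends of that chain, C5 and C2, are methylene carbons, and no bond joins them as drawn. C1 also carries a phenyl group with fluorine meta to the point of attachment; this aryl group lies outside the chain, and none of its bonds changes. Setting the two sides of the arrow against each other gives the list of changes. C2-C5 forms, a new carbon-carbon single bond between the two chain ends. O6-C7 breaks, so the six atoms remain an open chain in the product, now with O6 and C7 as its ends. C3-O6 rises to a double bond and C3 becomes an aldehyde carbon; C7-C1 rises to a double bond and C7 becomes a methylene end on C1. C2-C3 drops to a single bond, and C1-C5 drops to a single bond. One bond forms, one breaks, and the two double bonds of the reactant stand at new positions in the product, `[CH2:7]=[C:1]([CH2:5][CH2:2][CH:3]=[O:6])c1cccc(F)c1`. There, C1 keeps its aryl group, and C5 and C2 form a two-carbon link from C1 to the aldehyde carbon C3. How high does the saddle point stand? Energies are electronic, at B3LYP-D3(BJ)/def2-SVP; the barrier is counted from the minimum at the reactant end of the path; each number in a solvent rests on single points at the gas-phase geometries and is set against the gas phase; 0.5 kcal/mol or less counts as about the same. The calculation gives the step a barrier of 25.0 kcal/mol in the gas phase. In the conductor-like model acetonitrile lowers the barrier by 0.4 kcal/mol and toluene lowers it by 0.2 kcal/mol: both count as about the same as in the gas phase. In SMD acetonitrile lowers the barrier by 0.5 kcal/mol and toluene lowers it by 0.6 kcal/mol: the first counts as about the same as in the gas phase. The conductor-like model and SMD lie within 0.5 kcal/mol of each other in the barrier, for each solvent. The charges are IAO charges. The labelled atoms are C1, C2, C3, C5, O6 and C7: at them C2-C5 forms, O6-C7 breaks, C3-O6 rises to a double bond, C7-C1 rises to a double bond, C2-C3 drops to a single bond and C1-C5 drops to a single bond. At the transition state the labelled atoms bear 0.15 e more charge, signs aside, than at the reactant end of the path. Take 100 steps computed alike whose labelled atoms bear over 0.10 e more charge, signs aside, at the transition state: acetonitrile in the conductor-like model lowers the barrier in 64 of them, leaves it about the same in 20 and raises it in 16; this step is among the 20 with about the same barrier; in SMD acetonitrile leaves this step's barrier about the same.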